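`O=[C:3]([N:2]=[N+:4]=[N-:7])[C:5](F)(F)F`

Notes on this azide. Reading the reactant as drawn: C3 is a carbonyl carbon, and it carries the trifluoromethyl group, whose carbon is C5, on one side and the azide chain on the other, attached through N2, with N4 in the middle and N7 at the end. The step as drawn: `O=[C:3]([N:2]=[N+:4]=[N-:7])[C:5](F)(F)F>>[N:7]#[N:4].O=[C:3]=[N:2][C:5](F)(F)F`.

As drawn, from left to right, this step is a Curtius rearrangement.

On the left stands one molecule, trifluoroacetyl azide. On the right stand two: dinitrogen, made of N4 and N7, and trifluoromethyl isocyanate, where N2 links C3 to C5. One new bond appears on the product side, C5-N2. Two are gone, C5-C3 and N2-N4. C3-N2 rises to a double bond, and N4-N7 rises to a triple bond. On the left, N4 carries a formal positive charge and N7 a formal negative charge; neither charge appears on the right.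

The energies are electronic, in the gas phase; the geometries come from B3LYP-D3(BJ)/def2-SVP and stay the same at both levels; each reaction energy is taken between the separate, relaxed molecules of the two sides. This step's reaction energy reads -55.3 kcal/mol at B3LYP-D3(BJ)/def2-SVP and -64.9 kcal/mol at ωB97M-V/def2-TZVP: the reaction energy shifts by -9.6 kcal/mol. In this class, with 224 steps counted, the shift has its median at -9.1 kcal/mol; -9.6 kcal/mol to -8.6 kcal/mol holds eight of ten; this step is among those counted and lies at the lower end of that span. On a further step of the class, take 9.1 kcal/mol off the value at B3LYP-D3(BJ)/def2-SVP, and the result estimates that step's reaction energy at ωB97M-V/def2-TZVP, with a margin of 0.5 kcal/mol, that span's farthest reach from its median; the margin is on the shift between the two levels alone, not on how accurate either level is. Worked on this step, -55.3 kcal/mol less 9.1 kcal/mol makes -64.4 kcal/mol, where ωB97M-V/def2-TZVP gives -64.9 kcal/mol, 0.5 kcal/mol away, inside the margin.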